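`CC(=O)Oc1cc[c:9]([N:5]=[N+:4]=[N-:6])[n:3]c1`

On C9 of this pyridine ring sits an azide group, and the ring nitrogen N3 stands right beside C9: `CC(=O)Oc1cc[c:9]([N:5]=[N+:4]=[N-:6])[n:3]c1>>CC(=O)Oc1cc[c:9]2[n:5][n:4][n:6][n:3]2c1`. As drawn, from left to right, this step is an azide-tetrazole ring closure.

The reactant is a pyridine with two substituents. The azide chain runs outward from C9 through N5, N4 and N6: N5 is the atom bonded to the ring, N4 is the middle atom with the formal plus charge, and N6 is the end atom with the formal minus charge. N3 carries no substituent and no formal charge. Its ring neighbours are C9 and a carbon bearing hydrogen, and that carbon is bonded to the ring carbon with the acetoxy group, an acetate joined to the ring through oxygen. The acetoxy carbon lies three bonds from C9 whichever way one counts round the ring. The two remaining ring carbons, on the side away from N3, each bear hydrogen. The acetoxy group stands on the same carbon on both sides of the arrow, and none of its bonds is among those that change.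

The new bond is N3-N6, which forms between the ring nitrogen and the end of the azide chain. The C9-N5 bond, drawn single in the reactant, gains double-bond character in the product, while the N4-N5 bond, drawn double in the reactant, loses double-bond character. The N4-N6 bond is drawn as a double bond in the azide. The product carries a new five-membered ring of four nitrogens and one carbon, fused to the six-membered ring, and no atom in it has a formal charge. N3 and C9 are the two atoms shared by both rings.

On geometries from B3LYP-D3(BJ)/def2-SVP throughout: electronic energies in the gas phase, with barriers from the reactant at its lowest located minimum. +0.5 kcal/mol: by so much this step's barrier moves from B3LYP-D3(BJ)/def2-SVP, 20.6 kcal/mol, to ωB97M-V/def2-TZVP, 21.1 kcal/mol. In its class, 355 steps computed alike, the same change comes to -0.4 kcal/mol in the median and to between -1.0 kcal/mol and +0.8 kcal/mol in eight of ten: this step lies inside that span. A small median move, -0.4 kcal/mol: on a next step of this class computed alike allow for 1.2 kcal/mol around the barrier at B3LYP-D3(BJ)/def2-SVP with the median added: so near the sum came to the barrier at ωB97M-V/def2-TZVP in eight of ten or more of these steps. This step's own sum, 20.2 kcal/mol, misses its barrier at ωB97M-V/def2-TZVP by 0.9 kcal/mol: within the allowance.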